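Two groups stand on the pyridine ring of the reactant in the step drawn as `c1cc(C2CC2)[n:2][c:9]([N:3]=[N+:8]=[N-:6])c1>>c1cc(C2CC2)[n:2]2[n:6][n:8][n:3][c:9]2c1`, one on each carbon next to the ring nitrogen N2: the azide group on C9 and a cyclopropyl group on the other side.

As drawn, from left to right, this step is an azide-tetrazole ring closure.

The azide chain runs from C9 through N3 and N8 to N6. N3 is the atom bonded to the ring, N8 carries the formal positive charge and N6 the formal negative charge. In the reactant, N2 bears no substituent: its only neighbours are C9 and the carbon with the cyclopropyl group. The bond that forms is N2-N6, between the ring nitrogen and the end of the azide chain. It closes a five-membered ring of four nitrogens and one carbon, made up of N2, N6, N8, N3 and C9, and this ring shares N2 and C9 with the six-membered ring. In the product as drawn, C9-N3 gains double-bond character. The product carries no formal charges, and the cyclopropyl group stands on the carbon next to N2, an atom that now has three bonds within the two rings.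

The structures are the gas-phase ones throughout, and a solvent model is laid on them in single-point calculations; every barrier here is an electronic energy at B3LYP-D3(BJ)/def2-SVP; every barrier is taken from the reactant at its lowest located minimum. This step has a barrier of 20.3 kcal/mol in the gas phase and one of 19.6 kcal/mol in a conductor-like polarizable continuum model of toluene: a change of -0.7 kcal/mol. With 414 steps of this class counted, the same change of medium shifts the barrier by -0.6 kcal/mol in the median, and by -0.9 kcal/mol to -0.2 kcal/mol in eight of ten; this step, itself counted, lies within that span. As for a further step of this class, the class's rule gives that step's barrier in the conductor-like model of toluene as the one in the gas phase less 0.6 kcal/mol, plus or minus 0.4 kcal/mol, the farthest that the span runs from its median; what the margin covers is the shift's spread among the counted steps, not a model's error; more than half of the median shift is margin here (0.4 kcal/mol of 0.6 kcal/mol): the direction carries to a further step, the size much less so. Worked through for this step, 20.3 kcal/mol less 0.6 kcal/mol equals 19.7 kcal/mol, beside 19.6 kcal/mol computed in the conductor-like model of toluene; the two lie 0.1 kcal/mol apart, inside the margin; the barrier in the gas phase, left as it is, lies 0.7 kcal/mol from the value computed in the conductor-like model of toluene.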